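`C1C[N+:6]([O-:3])=[CH:7]C1.N#CC[C:2]#[CH:5]>>N#CC[C:2]1=[CH:5][C@H:7]2CCC[N:6]2[O:3]1`

`C1C[N+:6]([O-:3])=[CH:7]C1.c1coc([C:2]#[CH:5])n1>>c1coc([C:2]2=[CH:5][C@H:7]3CCC[N:6]3[O:3]2)n1`

Taken from left to right as drawn, the one reaction is a 1,3-dipolar cycloaddition of a nitrone to an alkyne and so is the other.

Both the cyanomethyl member and the oxazol-2-yl member have the same five-membered cyclic nitrone on the left-hand side: the ring nitrogen N6 carries O3 and is double-bonded to the ring carbon C7, with a formal plus on N6 and a formal minus on O3. Beside it stands a terminal alkyne in each case, with a triple bond between C5, which carries the hydrogen, and C2. On the right-hand side each member has one bicyclic molecule: a new ring of five atoms, O3, N6, C7, C5 and C2, shares atoms C7 and N6 with the original ring. Two bonds form, C7-C5 and O3-C2. C7-N6 drops to a single bond, C5-C2 drops to a double bond, and the formal charges on N6 and O3 are gone. The one changed group sits directly on C2, an atom whose bonds change: on the alkyne carbon at the left, on the ring carbon bonded to O3 at the right. In the cyanomethyl member it is a cyanomethyl group, joined through its methylene carbon; in the oxazol-2-yl member it is an oxazol-2-yl ring, joined through the ring carbon between its oxygen and nitrogen.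

The structures of reactants and products were optimised once, at B3LYP-D3(BJ)/def2-SVP, and both levels use them; lower means more negative or less positive, and a lower member is named only where the two differ by more than 1.0 kcal/mol; for both members the reaction energy is taken between the separate, relaxed molecules of the two sides, right-hand side less left-hand side; the reaction energies compared are electronic ones, for the gas phase. The cyanomethyl member has a reaction energy of -53.4 kcal/mol at B3LYP-D3(BJ)/def2-SVP, the oxazol-2-yl member one of -51.1 kcal/mol, so that the cyanomethyl member lies 2.3 kcal/mol lower. The cyanomethyl member's reaction energy at ωB97M-V/def2-TZVP amounts to -54.5 kcal/mol, the oxazol-2-yl member's to -52.4 kcal/mol; the difference comes to 2.1 kcal/mol, and the lower value belongs to the cyanomethyl member. The difference, the oxazol-2-yl member's reaction energy less the cyanomethyl member's, is itself a reaction energy: that of a formal exchange, the oxazol-2-yl member's reaction run forwards and the cyanomethyl member's run backwards. The shifts from B3LYP-D3(BJ)/def2-SVP to ωB97M-V/def2-TZVP are -1.1 kcal/mol (the cyanomethyl member) and -1.3 kcal/mol (the oxazol-2-yl member); that takes the difference from +2.3 kcal/mol to +2.1 kcal/mol: a change of 0.2 kcal/mol. Within the class (293 counted pairs from 297 reactions), by size, reaction energies shift by 0.9 kcal/mol in the median and differences change by 0.7 kcal/mol; eight in ten differences change by no more than 1.9 kcal/mol; a lower member is named at B3LYP-D3(BJ)/def2-SVP in 188 pairs; at ωB97M-V/def2-TZVP that member stays lower in 174, gives way in none, and the call is too close in 14; this pair was itself counted. In the case of one more pair from this class, the difference at B3LYP-D3(BJ)/def2-SVP is kept as the estimate at ωB97M-V/def2-TZVP, with 1.9 kcal/mol either way covering eight cases out of ten; of the 188 ranked pairs the ranking survives in 174; the 0.7 kcal/mol of a difference compares with 0.9 kcal/mol for a reaction energy on its own: larger, though not double; the counts compare one setting with the other and give no verdict on either level. This pair: a change of 0.2 kcal/mol in the difference, within the 1.9 kcal/mol that covers eight pairs in ten; and the cyanomethyl member keeps the lower reaction energy from B3LYP-D3(BJ)/def2-SVP to ωB97M-V/def2-TZVP.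

How often such an estimate holds was counted on some computed cases of the class; for further cases it may hold less often.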